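On seeing `CC(C)(C)[C:2]1=[C:1](Cl)[CH2:3][S:5](=O)(=O)[CH2:6]1>>CC(C)(C)[C:2]([C:1](Cl)=[CH2:3])=[CH2:6].O=[S:5]=O`, the forecaster thought of one single event that would open the whole ring.

As drawn, from left to right, this step is a cheletropic loss of sulfur dioxide from a 3-sulfolene to a diene.

What do the structures hold? The ring of `CC(C)(C)[C:2]1=[C:1](Cl)[CH2:3][S:5](=O)(=O)[CH2:6]1` has five atoms: C1, C2, C6, S5 and C3. C1 bears the chlorine, C2 bears the tert-butyl group, and S5 bears two oxygens. The two methylene carbons, C3 and C6, are both joined to S5. The right side of the drawing shows the diene `[CH2:3]=[C:1](Cl)[C:2](=[CH2:6])C(C)(C)C` and the small molecule `O=[S:5]=O`. C3-S5 and C6-S5 break, C3-C1 and C2-C6 rise to double bonds, and C1-C2 drops to a single bond.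

What would the two substituents do? The forecaster reasoned that they sit on the alkene carbons and not on the reacting carbons, so their influence should be secondary. The tert-butyl group on C2 was expected to weigh on the neighbouring C6, and its release as C6 swings outward should favour lengthening of C6-S5. The chlorine on C1 was expected to ease the shift of the bonds less strongly.

How high should the barrier be? The forecaster judged that it would be set by breaking two carbon-sulfur bonds at once. It also expected the tert-butyl group to trim a little off that cost.

How long should the two breaking bonds be at the saddle point? Both were expected to be clearly stretched, and the bond to C6 should be the longer of the two.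

Where on the path should the saddle point lie? The forecaster concluded that the transition state would be central, since the diene should be only partly formed while the sulfur is still clearly attached.

Now the climb itself, as the calculation has it. Energies are given in free energy (harmonic, 1 M) at ωB97M-V/def2-TZVP//B3LYP-D3(BJ)/def2-SVP in the gas phase, unless something else is named, and a barrier is counted from the reactant at its lowest located minimum. The barrier in free energy (harmonic, 1 M) above the reactant at its lowest located minimum in the gas phase, always with the saddle point and the minima on both sides as optimised at B3LYP-D3(BJ)/def2-SVP, comes to 19.6 kcal/mol at B3LYP-D3(BJ)/def2-SVP, 30.8 kcal/mol at ωB97X-D/6-311+G(d,p), 29.3 kcal/mol at ωB97X-D/def2-SVP, 35.6 kcal/mol at ωB97X-D/def2-TZVP and 34.5 kcal/mol at ωB97M-V/def2-TZVP. The blind forecast of 31.0 kcal/mol for the barrier in free energy (harmonic, 1 M) above the reactant at its lowest located minimum at ωB97M-V/def2-TZVP//B3LYP-D3(BJ)/def2-SVP in the gas phase came out 3.5 kcal/mol too low.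

What does the step as a whole come to? The two sides of the drawing differ by a reaction energy in free energy (harmonic, 1 M) between the separate, relaxed molecules of the two sides at ωB97M-V/def2-TZVP//B3LYP-D3(BJ)/def2-SVP in the gas phase that comes to 3.9 kcal/mol.

Next, the two carbon-sulfur bonds. The optimised ring has C3-S5 at 1.83 Å at the reactant end of the path and C6-S5 at 1.83 Å. The bond to C3 comes first here, with C3-S5 at 2.22 Å at the transition state in the computed saddle point. The forecast of 2.35 Å for C3-S5 came out 0.13 Å too long, which counts as a hit.

The bond to C6 stands in that same structure with C6-S5 at 2.42 Å. The forecast of 2.45 Å for C6-S5 came out 0.03 Å too long, which counts as a hit.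

Where does the charge go on the way up? By bond order is meant the Wiberg bond order in the IAO basis, by charge the IAO charge, at B3LYP-D3(BJ)/def2-SVP. The sulfur appears as S5 with a charge of 1.93 e at the reactant end of the path, and the transition state has S5 with a charge of 1.51 e at the transition state. Its two carbon neighbours appear as C3 with a charge of -0.45 e at the reactant end of the path and C6 with a charge of -0.44 e. At the transition state they are C3 with a charge of -0.35 e at the transition state and C6 with a charge of -0.30 e.

How far has each bond come at the saddle point, and what does that structure look like? The two bonds to sulfur carry a C3-S5 bond order of 0.39 and a C6-S5 bond order of 0.29. The carbon chain of the coming diene carries a C3-C1 bond order of 1.35, a C2-C6 bond order of 1.42 and a C1-C2 bond order of 1.39. In terms of progress, C3-S5 stands at 47% of its change in bond order. For the second bond to sulfur, C6-S5 stands at 65% of its change in bond order. C6-S5 is further along than C3-S5 at the transition state. Along the path the bonds change in one stage. The two breaking bonds have made 56% of their change in bond order on average at the transition state. The blind forecast that the transition state would be central holds: this is a central transition state.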